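`C[C:5](C)([C:4]#[CH:9])[O:6][S@:7](=O)C1CC1`

On the left, C5 carries two methyl groups, the alkyne carbon C4 and the oxygen O6. O6 links C5 to the sulfur S7, which also holds a second oxygen and a cyclopropyl ring. At the far end of the alkyne stands C9, with one hydrogen.

The step as drawn is `C[C:5](C)([C:4]#[CH:9])[O:6][S@:7](=O)C1CC1>>C[C:5](C)=[C:4]=[CH:9][S@@:7](=O)(C1CC1)=[O:6]`.

The step drawn here, read from left to right, is a [2,3] rearrangement of a propargyl sulfinate to an allenyl sulfone.

Which bonds change? C9-S7 forms and C5-O6 breaks. Reading the two sides against each other, C4-C5 rises to a double bond, C4-C9 drops from a triple to a double bond, and O6-S7 rises to a double bond. At the transition state the reacting atoms form a ring of five atoms.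

How high is that saddle point, and what does the word barrier refer to when several numbers can carry it? Throughout, the level is ωB97M-V/def2-TZVP//B3LYP-D3(BJ)/def2-SVP in the gas phase and the energies are given in electronic energy, unless something else is named; a barrier is counted from the reactant at its lowest located minimum. On that convention the step has a barrier of 31.5 kcal/mol above the reactant at its lowest located minimum, in electronic energy at ωB97M-V/def2-TZVP//B3LYP-D3(BJ)/def2-SVP in the gas phase.

Which number belongs to which kind of energy? With the zero-point term comes a barrier of 30.3 kcal/mol above the reactant at its lowest located minimum, in electronic energy with zero-point energy at ωB97M-V/def2-TZVP//B3LYP-D3(BJ)/def2-SVP in the gas phase. Enthalpy gives a barrier of 30.2 kcal/mol above the reactant at its lowest located minimum, in enthalpy at ωB97M-V/def2-TZVP//B3LYP-D3(BJ)/def2-SVP in the gas phase. The next kind is free energy, where the calculation has a barrier of 30.9 kcal/mol above the reactant at its lowest located minimum, in free energy (harmonic, 1 atm) at ωB97M-V/def2-TZVP//B3LYP-D3(BJ)/def2-SVP in the gas phase. With the low modes treated differently, the step carries a barrier of 30.6 kcal/mol above the reactant at its lowest located minimum, in free energy (low modes after Grimme, 1 atm) at ωB97M-V/def2-TZVP//B3LYP-D3(BJ)/def2-SVP in the gas phase.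

What about the standard state? The standard state of a dissolved species is the reference concentration at which its free energy is quoted, in place of a reference pressure. With that reference, the harmonic treatment comes to a barrier of 30.9 kcal/mol above the reactant at its lowest located minimum, in free energy (harmonic, 1 M) at ωB97M-V/def2-TZVP//B3LYP-D3(BJ)/def2-SVP in the gas phase. The treatment of the low modes comes to a barrier of 30.6 kcal/mol above the reactant at its lowest located minimum, in free energy (low modes after Grimme, 1 M) at ωB97M-V/def2-TZVP//B3LYP-D3(BJ)/def2-SVP in the gas phase.

How does the number move with the level of theory? Level after level on the same structures (the saddle point and the minima on both sides, from B3LYP-D3(BJ)/def2-SVP), the barrier in electronic energy above the reactant at its lowest located minimum in the gas phase reads 31.4 kcal/mol at B3LYP-D3(BJ)/def2-SVP, 28.3 kcal/mol at B3LYP-D3(BJ)/6-31G(d), 24.7 kcal/mol at B3LYP-D3(BJ)/def2-TZVP, 36.7 kcal/mol at ωB97X-D/def2-SVP and 31.5 kcal/mol at ωB97M-V/def2-TZVP. Set against the level of the geometry, going from B3LYP-D3(BJ)/def2-SVP to B3LYP-D3(BJ)/6-31G(d)//B3LYP-D3(BJ)/def2-SVP, in electronic energy in the gas phase, lowers the barrier, counted from the reactant at its lowest located minimum, by 3.1 kcal/mol. In the same comparison, going from B3LYP-D3(BJ)/def2-SVP to B3LYP-D3(BJ)/def2-TZVP//B3LYP-D3(BJ)/def2-SVP, in electronic energy in the gas phase, lowers the barrier, counted from the reactant at its lowest located minimum, by 6.7 kcal/mol. In the final comparison, going from B3LYP-D3(BJ)/def2-SVP to ωB97X-D/def2-SVP//B3LYP-D3(BJ)/def2-SVP, in electronic energy in the gas phase, raises the barrier, counted from the reactant at its lowest located minimum, by 5.3 kcal/mol.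

What does a surrounding medium do? For one solvent, the barrier, counted from the reactant at its lowest located minimum, moves by 0.8 kcal/mol, which counts as about the same, on the way from the gas phase into a conductor-like polarizable continuum model of toluene, at B3LYP-D3(BJ)/def2-SVP, in electronic energy, and the barrier, counted from the reactant at its lowest located minimum, moves by 1.0 kcal/mol, which counts as about the same, on the way from the gas phase into the SMD (solvation model based on density) continuum model of toluene, at B3LYP-D3(BJ)/def2-SVP, in electronic energy. For the other, the barrier, counted from the reactant at its lowest located minimum, falls by 1.6 kcal/mol on the way from the gas phase into a conductor-like polarizable continuum model of acetonitrile, at B3LYP-D3(BJ)/def2-SVP, in electronic energy, and the barrier, counted from the reactant at its lowest located minimum, falls by 1.7 kcal/mol on the way from the gas phase into the SMD (solvation model based on density) continuum model of acetonitrile, at B3LYP-D3(BJ)/def2-SVP, in electronic energy.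

Where does the step lead?

The step ends with a -1.2 kcal/mol reaction energy between the minima at the two ends of the path, in electronic energy at B3LYP-D3(BJ)/def2-SVP in the gas phase.

The path also shows a -13.5 kcal/mol reaction energy between the minima at the two ends of the path, in electronic energy at ωB97M-V/def2-TZVP//B3LYP-D3(BJ)/def2-SVP in the gas phase.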